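`C[Si](C)(C)C/[C:3](=[CH:4]/[CH:9]=[CH2:2])[CH:1]=[CH2:5]>>C[Si](C)(C)C[C:3]1=[CH:1][CH2:5][CH2:2][CH:9]=[CH:4]1`

`N#Cc1cccc(/[C:3](=[CH:4]/[CH:9]=[CH2:2])[CH:1]=[CH2:5])c1>>N#Cc1cccc([C:3]2=[CH:1][CH2:5][CH2:2][CH:9]=[CH:4]2)c1`

The pair shown is made of two reactions of a single class: from left to right as drawn, a 6 pi electrocyclic ring closure each time.

One thing differs between the two: the group on C3. In the (trimethylsilyl)methyl member, a methylene carbon links C3 to a silicon carrying three methyl groups. In the 3-cyanophenyl member, C3 is bonded directly to a benzene ring, and the cyano group sits on that ring with one ring carbon between its point of attachment and the carbon bonded to C3.

Left-hand side, both members: an open chain of six carbons, running C5, C1, C3, C4, C9, C2, with double bonds from C5 to C1, from C3 to C4 and from C9 to C2. Right-hand side, both members: a six-membered ring with two double bonds.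

What changes is the same in both. C2-C5 forms and closes the ring. C3-C1 rises to a double bond, and C9-C4 rises to a double bond. C1-C5, C4-C3 and C2-C9 each drop to a single bond. No bond breaks outright.

The group sits directly on an atom whose bonds change. On the left, C3 is a carbon of the double bond to C4; on the right, it is a carbon of the double bond to C1. C3 is neither end of C2-C5: C1 stands between C3 and C5, and C4 and C9 stand between C3 and C2.

Which member has the lower, that is the more negative, reaction energy is said only for differences above 1.0 kcal/mol; reactants and products keep their gas-phase structures, and the solvent model is applied to these in a single-point calculation; right-hand side less left-hand side, taken between the reactant and the product, each at its lowest located minimum: that is either member's reaction energy; the four reaction energies are electronic energies, computed at B3LYP-D3(BJ)/def2-SVP.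

The (trimethylsilyl)methyl member has a reaction energy of -17.4 kcal/mol in the gas phase, the 3-cyanophenyl member one of -18.8 kcal/mol: a difference of 1.4 kcal/mol, and the 3-cyanophenyl member lies lower.

In a conductor-like polarizable continuum model of toluene the reaction energy of the (trimethylsilyl)methyl member is -16.8 kcal/mol and that of the 3-cyanophenyl member -18.5 kcal/mol: a difference of 1.7 kcal/mol, and the 3-cyanophenyl member lies lower.

Run the 3-cyanophenyl member's reaction forwards and the (trimethylsilyl)methyl member's backwards, on paper: the energy of that exchange is the 3-cyanophenyl member's reaction energy less the (trimethylsilyl)methyl member's.

As the medium changes, the (trimethylsilyl)methyl member's reaction energy shifts by +0.6 kcal/mol, the 3-cyanophenyl member's by +0.3 kcal/mol; the difference was -1.4 kcal/mol and becomes -1.7 kcal/mol: a change of 0.3 kcal/mol.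

The count for this class covers 108 pairs built from 88 reactions: the median shift of a reaction energy is 0.2 kcal/mol in size, the median change of a difference 0.1 kcal/mol; eight in ten differences change by 0.3 kcal/mol or less; a lower member can be named in the gas phase in 81 pairs: in the conductor-like model of toluene the same member is lower in 77, the other in none, and the call is too close in 4; this pair was itself counted.

If the pair is a new one of this class, no correction is applied: the difference in the gas phase is taken over in the conductor-like model of toluene, and eight times out of ten that misses by 0.3 kcal/mol or less; the ranking is kept in 77 of 81 ranked pairs; the 0.1 kcal/mol of a difference compares with 0.2 kcal/mol for a reaction energy on its own: at least double; agreement between the two settings is counted; the accuracy of the continuum model is a separate matter.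

This pair: a change of 0.3 kcal/mol in the difference, within the 0.3 kcal/mol that covers eight pairs in ten; the ranking is the same both times: the 3-cyanophenyl member lies lower in the gas phase and in the conductor-like model of toluene.

How often such an estimate holds was counted on some computed cases of the class; for further cases it may hold less often.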